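The question is what separates the two computed barriers of the step below, where that gap stands in the class of the step, and what is to be allowed for on a next step of that class.

In the reaction `N[C:3](=O)[O:5][C:7]1(O)C[O:2]1>>N[C:3](=O)[O:2]C[C:7](O)=[O:5]`, C3 is a carbonyl carbon that bears an amino group and is joined through O5 to C7, and C7 bears a hydroxyl group besides O5 and O2. A class means here the same pattern of bonds that form, break or change their order, between the same elements; its members are steps of two public data sets, computed anew.

The reactant is a carbamate whose single-bonded oxygen O5 stands on a carbon of an epoxide. C7 and O2 belong to a three-membered ring closed by a methylene carbon, and three oxygens and one carbon surround C7. O5 lies between two carbons, C3 and C7, and O2 lies between C7 and the methylene carbon.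

Four bonds change in this one step. C3-O2 forms, a new bond from the carbonyl carbon to the ring oxygen. C3-O5 breaks, which takes the carbamoyl group off O5. C7-O2 breaks, which opens the three-membered ring. C7-O5 rises to a double bond. The amino group, the carbonyl oxygen on C3, the hydroxyl group on C7 and the methylene carbon keep their bonds. At the saddle point C3, O2, C7 and O5 form a ring of four atoms.

What is new in the product is a carboxylic acid at C7, with O5 as its carbonyl oxygen, and a carbamate at O2, which now links C3 to the methylene carbon; the product has no ring.

Counted from the minimum at the reactant end of the path: electronic energies, gas phase, geometries from B3LYP-D3(BJ)/def2-SVP throughout. -5.1 kcal/mol: by so much this step's barrier moves from M06-2X/def2-TZVP, 47.5 kcal/mol, to ωB97M-V/def2-TZVP, 42.4 kcal/mol. That move has a median of -3.6 kcal/mol in its class (112 steps computed alike) and runs from -5.0 kcal/mol to -2.8 kcal/mol in eight of ten: this step lies under the lower end of that span. What to allow for on a next step of this class computed alike: 1.4 kcal/mol around the barrier at M06-2X/def2-TZVP with the class's median added, as in eight of ten or more of these steps. On this step itself 47.5 kcal/mol with the median added gives 43.9 kcal/mol, 1.5 kcal/mol from the 42.4 kcal/mol at ωB97M-V/def2-TZVP: outside that allowance; taken as it is, the barrier at M06-2X/def2-TZVP misses that at ωB97M-V/def2-TZVP by 5.1 kcal/mol; this step is itself among the 112 steps counted.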